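Which bonds have to be made and broken in `C=[C:2]([OH:5])[N:4](N)[C:7](N)=O>>N[C:7](=O)[OH:5].C=[C:2]=[N:4]N`? C7-O5 has to form, while N4-C7 and C2-O5 have to break: one bond forms and two break.

Its class: steps of two public data sets, computed anew, in which bonds between the same elements form, break and change their order in the same pattern.

What is the reactant? It is an open chain built around N4, a nitrogen with three neighbours: C2, C7 and the nitrogen of an amino group. C2 is an enol carbon. It carries the hydroxyl oxygen O5 and a double bond to a terminal methylene group. C7 is the carbonyl carbon of a urea unit, with its own amino group beside the carbonyl oxygen.

Where do the changing bonds lie? C2-O5 joins the enol carbon to its hydroxyl group, and N4-C7 joins the central nitrogen to the carbonyl carbon. O5 and C7 are linked through C2 and N4, and the new bond C7-O5 joins the two ends of that chain. At the saddle point C2, N4, C7 and O5 form a ring of four atoms.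

What stays as drawn? The hydrogen on O5 stays on O5, and no other hydrogen changes place. The methylene double bond at C2, the nitrogen-nitrogen bond at N4 and the carbonyl group at C7 all appear unchanged in the products.

What comes out? One molecule gives two. With O5 on C7, the carbonyl carbon now bears the hydroxyl group, and the first product is carbamic acid, `NC(=O)O`. N4-C2 rises to a double bond. The second product is the ketenimine `C=[C:2]=[N:4]N`, in which C2 bears two double bonds and no oxygen.

Electronic energies in the gas phase, barriers from the minimum at the reactant end of the path; both levels on geometries from B3LYP-D3(BJ)/def2-SVP.

74.9 kcal/mol at B3LYP/def2-SVP, 75.3 kcal/mol at B3LYP-D3(BJ)/def2-SVP: this step's barrier moves by +0.4 kcal/mol between the two.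

Eight of ten of the 143 steps of its class computed alike show a move between -1.0 kcal/mol and +0.3 kcal/mol, with a median of -0.3 kcal/mol: this step lies over the upper end of that span.

Between B3LYP/def2-SVP and B3LYP-D3(BJ)/def2-SVP the class's median move is small, -0.3 kcal/mol: on a next step of this class computed alike it is the allowance that counts: 0.7 kcal/mol around the barrier at B3LYP/def2-SVP with the median added, as in eight of ten or more of these steps.

On this step itself 74.9 kcal/mol with the median added gives 74.6 kcal/mol, 0.7 kcal/mol from the 75.3 kcal/mol at B3LYP-D3(BJ)/def2-SVP: within that allowance; the allowance is the longer of the span's two sides, so a step beyond the span's nearer end can still lie within the allowance; with nothing added the two barriers lie 0.4 kcal/mol apart; this step is one of the 143 steps counted.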